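`O=[C:3]=[C:4](Cl)Cl.FC(F)[C:5]#[CH:6]`

I start at the reacting atoms. C3 carries the oxygen through a double bond and is joined by a double bond to C4. C4 carries two chlorines. On the other partner, C5 and C6 share a triple bond. C5 carries the difluoromethyl group, and C6 carries a single hydrogen. I write the step down: `O=[C:3]=[C:4](Cl)Cl.FC(F)[C:5]#[CH:6]>>O=[C:3]1[C:4](Cl)(Cl)[C:5](C(F)F)=[CH:6]1`. The step drawn here, read from left to right, is a [2+2] cycloaddition of a ketene with an alkyne to a cyclobutenone. Two new bonds form, C4-C5 and C3-C6. C4-C3 drops to a single bond, and C5-C6 drops to a double bond. The product has a four-membered ring. That settles the connectivity.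

Now the open questions. How high is the saddle point between these two ends? What happens to that height when I change the kind of energy? What happens when I change the level, and then the medium? I fix my terms: unless the sentence names something else, read every energy as electronic energy at ωB97M-V/def2-TZVP on geometries from B3LYP-D3(BJ)/def2-SVP in the gas phase and every barrier as measured from the separated molecules. On that footing, the calculation gives a barrier of 22.5 kcal/mol at ωB97M-V/def2-TZVP//B3LYP-D3(BJ)/def2-SVP in the gas phase, in electronic energy, above the separated molecules.

I take the kinds of energy one at a time. Adding the vibrational zero point, I have a barrier of 22.5 kcal/mol at ωB97M-V/def2-TZVP//B3LYP-D3(BJ)/def2-SVP in the gas phase, in electronic energy with zero-point energy, above the separated molecules. Enthalpy comes next, with a barrier of 22.3 kcal/mol at ωB97M-V/def2-TZVP//B3LYP-D3(BJ)/def2-SVP in the gas phase, in enthalpy, above the separated molecules. For free energy, I write down a barrier of 34.0 kcal/mol at ωB97M-V/def2-TZVP//B3LYP-D3(BJ)/def2-SVP in the gas phase, in free energy (harmonic, 1 atm), above the separated molecules. Now I change the treatment of the low modes, and I have a barrier of 35.2 kcal/mol at ωB97M-V/def2-TZVP//B3LYP-D3(BJ)/def2-SVP in the gas phase, in free energy (low modes after Grimme, 1 atm), above the separated molecules. A standard state is the fixed concentration of dissolved molecules to which a free energy is referred. Referred to that state, the harmonic figure becomes a barrier of 32.1 kcal/mol at ωB97M-V/def2-TZVP//B3LYP-D3(BJ)/def2-SVP in the gas phase, in free energy (harmonic, 1 M), above the separated molecules. With the low modes treated as before, I arrive at a barrier of 33.3 kcal/mol at ωB97M-V/def2-TZVP//B3LYP-D3(BJ)/def2-SVP in the gas phase, in free energy (low modes after Grimme, 1 M), above the separated molecules.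

Next I hold the geometries still and change the level. On the geometries optimised at B3LYP-D3(BJ)/def2-SVP, the saddle point's and those of the minima on both sides, the barrier in electronic energy above the separated molecules in the gas phase comes to 14.6 kcal/mol at B3LYP-D3(BJ)/def2-SVP, 13.1 kcal/mol at B3LYP-D3(BJ)/6-31G(d), 12.3 kcal/mol at PBE0-D3(BJ)/def2-SVP and 22.5 kcal/mol at ωB97M-V/def2-TZVP. I compare each new level with the one that made the geometries. Set against B3LYP-D3(BJ)/def2-SVP, B3LYP-D3(BJ)/6-31G(d)//B3LYP-D3(BJ)/def2-SVP lowers the barrier, counted from the separated molecules, by 1.5 kcal/mol; both barriers are in electronic energy in the gas phase. Next, set against B3LYP-D3(BJ)/def2-SVP, PBE0-D3(BJ)/def2-SVP//B3LYP-D3(BJ)/def2-SVP lowers the barrier, counted from the separated molecules, by 2.3 kcal/mol; both barriers are in electronic energy in the gas phase.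

Last come the continuum models, one at a time. At B3LYP-D3(BJ)/def2-SVP, in electronic energy, a conductor-like polarizable continuum model of acetonitrile in place of the gas phase lowers the barrier, counted from the separated molecules, by 1.2 kcal/mol. With the second model for that medium, at B3LYP-D3(BJ)/def2-SVP, in electronic energy, the SMD (solvation model based on density) continuum model of acetonitrile in place of the gas phase lowers the barrier, counted from the separated molecules, by 2.5 kcal/mol. I turn to the other medium. At B3LYP-D3(BJ)/def2-SVP, in electronic energy, a conductor-like polarizable continuum model of toluene in place of the gas phase moves the barrier, counted from the separated molecules, by 0.5 kcal/mol: the two values count as about the same. With its second model, at B3LYP-D3(BJ)/def2-SVP, in electronic energy, the SMD (solvation model based on density) continuum model of toluene in place of the gas phase lowers the barrier, counted from the separated molecules, by 1.5 kcal/mol.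

Now I look at where the step leads. The step has a -52.4 kcal/mol reaction energy at B3LYP-D3(BJ)/def2-SVP in the gas phase, in electronic energy, between the minima at the two ends of the path. The path has a -51.9 kcal/mol reaction energy at ωB97M-V/def2-TZVP//B3LYP-D3(BJ)/def2-SVP in the gas phase, in electronic energy, between the minima at the two ends of the path.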